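What can be trusted before any calculation? Only the drawings, and those are the place to start. In the diene `Br/[CH:4]=[CH:2]/[CH:7]=[CH2:3]`, bromine sits on the terminal carbon C4, and the other terminus, C3, is an unsubstituted methylene end. In the aldehyde `Fc1cccc(C[CH:6]=[O:9])c1`, the carbonyl carbon C6 carries O9 and a methylene group that links it to a fluorinated benzene ring.

Which atoms must meet? The diene has two ends and the carbonyl group has two ends, which leaves two ways of joining them. On the ortho paths, drawn for the exo ortho case as `Br/[CH:4]=[CH:2]/[CH:7]=[CH2:3].Fc1cccc(C[CH:6]=[O:9])c1>>Fc1cccc(C[C@H:6]2[C@H:4](Br)[CH:2]=[CH:7][CH2:3][O:9]2)c1`, C4-C6 forms and C3-O9 forms. Bromine and the benzyl group then stand on neighbouring ring carbons. On the meta paths, drawn for the endo meta case as `Br/[CH:4]=[CH:2]/[CH:7]=[CH2:3].Fc1cccc(C[CH:6]=[O:9])c1>>Fc1cccc(C[C@@H:6]2[CH2:3][CH:7]=[CH:2][C@H:4](Br)[O:9]2)c1`, C3-C6 forms and C4-O9 forms. Bromine then stands on the carbon next to the ring oxygen. On all of them C2-C7 rises to a double bond, the two outer bonds of the diene drop to single bonds, and C6-O9 drops to a single bond. Each way of joining comes in an exo and an endo form, and these names tell the four paths apart.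

What would someone holding only these drawings say? The forecaster reasoned that C6 would be the electrophilic end of the polarized carbonyl group. It thought that bromine would leave C3 as the richer and more accessible diene terminus. The meta paths should therefore pair that terminus with C6 and keep bromine off the carbon next to the benzyl group. The forecaster also reasoned that bromine next to the ring oxygen would be a stabilizing arrangement already felt at the transition state. The forecaster expected that the ortho paths would lie clearly above the meta paths. The forecaster argued that the benzyl group would offer no useful contact with the diene. The forecaster judged that exo would lie below endo in both pairs, and that the endo ortho path would be the worst of all.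

The level is ωB97M-V/def2-TZVP//B3LYP-D3(BJ)/def2-SVP in the gas phase, the energies are given in electronic energy and a barrier is counted from the separated molecules, unless something else is named. On the four barriers, the blind forecast that the barriers would rise in the order the exo meta path, the endo meta path, the exo ortho path and the endo ortho path stays open: the calculation does not settle it: in rising order of the barrier in electronic energy above the separated molecules at ωB97M-V/def2-TZVP//B3LYP-D3(BJ)/def2-SVP in the gas phase: the endo meta path, 22.8 kcal/mol, and the endo ortho path, 23.0 kcal/mol, and the exo meta path, 23.5 kcal/mol, and the exo ortho path, 23.6 kcal/mol, about the same.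

What do the saddle points themselves look like? In each, the reacting atoms form a ring of six atoms. How far a forming bond has come needs a measure, and here bond orders are Wiberg bond orders in the IAO basis, at B3LYP-D3(BJ)/def2-SVP.

Begin with the exo meta path: how long are its two new bonds? Its optimised saddle point has C3-C6 at 2.00 Å and C4-O9 at 2.07 Å at the transition state of the exo meta path. Are those two bonds equally far along? C3-C6 has covered 50% of the way to its product bond order, and C4-O9 has covered 30% of the way to its product bond order. At the transition state of the exo meta path, C4-O9 is less advanced than C3-C6, and the transition state of the exo meta path is central. For the same path the calculation also has a barrier on the exo meta path of 17.6 kcal/mol in electronic energy above the separated molecules at B3LYP-D3(BJ)/def2-SVP in the gas phase. Between the two sides it comes to a reaction energy on the exo meta path of -34.4 kcal/mol in electronic energy between the separate, relaxed molecules of the two sides at ωB97M-V/def2-TZVP//B3LYP-D3(BJ)/def2-SVP in the gas phase.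

Does the endo meta path look alike? Its structure has C3-C6 at 1.93 Å and C4-O9 at 2.15 Å at the transition state of the endo meta path. Bond by bond, C3-C6 has covered 53% of the way to its product bond order, and C4-O9 has covered 26% of the way to its product bond order. Again at the transition state of the endo meta path, C4-O9 is less advanced than C3-C6, while the transition state of the endo meta path is early. This path also shows a barrier on the endo meta path of 16.2 kcal/mol in electronic energy above the separated molecules at B3LYP-D3(BJ)/def2-SVP in the gas phase. Its two sides are separated by a reaction energy on the endo meta path of -31.9 kcal/mol in electronic energy between the separate, relaxed molecules of the two sides at ωB97M-V/def2-TZVP//B3LYP-D3(BJ)/def2-SVP in the gas phase.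

Now the ortho paths, where the partners of the diene ends are swapped. What does the exo ortho saddle point hold? It has C4-C6 at 2.10 Å and C3-O9 at 1.99 Å at the transition state of the exo ortho path. In terms of progress, C4-C6 has covered 44% of the way to its product bond order, and C3-O9 has covered 39% of the way to its product bond order. As for its place on the path, the transition state of the exo ortho path is central. The same path has a barrier on the exo ortho path of 16.9 kcal/mol in electronic energy above the separated molecules at B3LYP-D3(BJ)/def2-SVP in the gas phase. Its two sides are separated by a reaction energy on the exo ortho path of -31.3 kcal/mol in electronic energy between the separate, relaxed molecules of the two sides at ωB97M-V/def2-TZVP//B3LYP-D3(BJ)/def2-SVP in the gas phase.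

And the endo ortho path? Its structure has C4-C6 at 2.08 Å and C3-O9 at 1.99 Å at the transition state of the endo ortho path. Bond by bond, C4-C6 has covered 46% of the way to its product bond order, and C3-O9 has covered 38% of the way to its product bond order. Its place on the path is plain too: the transition state of the endo ortho path is central. This path shows a barrier on the endo ortho path of 16.0 kcal/mol in electronic energy above the separated molecules at B3LYP-D3(BJ)/def2-SVP in the gas phase. Its two sides are separated by a reaction energy on the endo ortho path of -30.5 kcal/mol in electronic energy between the separate, relaxed molecules of the two sides at ωB97M-V/def2-TZVP//B3LYP-D3(BJ)/def2-SVP in the gas phase.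

What remains to be asked is whether any gap in the barriers stands clear. Within the meta pair, the barrier in electronic energy above the separated molecules at ωB97M-V/def2-TZVP//B3LYP-D3(BJ)/def2-SVP in the gas phase of the endo meta path and that of the exo meta path lie 0.7 kcal/mol apart, which counts as about the same. Across the two endo shapes, the barrier in electronic energy above the separated molecules at ωB97M-V/def2-TZVP//B3LYP-D3(BJ)/def2-SVP in the gas phase of the endo ortho path and that of the endo meta path lie 0.2 kcal/mol apart, which counts as about the same. For the exo ortho and endo meta pair, the barrier in electronic energy above the separated molecules at ωB97M-V/def2-TZVP//B3LYP-D3(BJ)/def2-SVP in the gas phase of the exo ortho path and that of the endo meta path lie 0.8 kcal/mol apart, which counts as about the same. The series as a whole spans a range of 0.8 kcal/mol between the lowest and the highest value of the barrier in electronic energy above the separated molecules at ωB97M-V/def2-TZVP//B3LYP-D3(BJ)/def2-SVP in the gas phase in the series. The endo meta path and the endo ortho path lie too close to name a winner.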